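Which bonds change in the step `CS[C:2]([O:1][CH2:4][C:9](c1ccc([N+](=O)[O-])cc1)=[CH2:6])=[S:3]>>CS[C:2](=[O:1])[S:3][CH2:6][C:9](c1ccc([N+](=O)[O-])cc1)=[CH2:4]`, how high is its barrier at two levels of theory, and what is to be allowed for on a next step of its class?

S3-C6 has to be made and O1-C4 has to be broken. The step drawn here, read from left to right, is a concerted [3,3] rearrangement of an O-allylic thiono compound to the S-allylic thiolo compound.

In the reactant, C2 carries S3 by a double bond, O1 by a single bond, and a methylsulfanyl group as its third substituent. O1 joins C2 to the methylene carbon C4, and C4 is bonded to C9. C9 is an alkene carbon: it bears a phenyl ring with a nitro group in the para position, and it is joined by a double bond to C6, a terminal methylene carbon. S3 and C6 stand at the two ends of the chain of reacting atoms, and in the reactant they share no bond. At the saddle point the reacting atoms S3, C2, O1, C4, C9 and C6 form a ring of six atoms, in a boat shape. On the way to the product, C2-O1 rises to a double bond and S3-C2 drops to a single bond, while C4-C9 rises to a double bond and C9-C6 drops to a single bond. In the product, S3 is a thioether-type sulfur between C2 and the methylene carbon C6, O1 is a carbonyl oxygen on C2, and C4 is the new terminal methylene carbon.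

The geometries come from B3LYP-D3(BJ)/def2-SVP; the barriers, electronic energies in the gas phase, count from the reactant at its lowest located minimum. At B3LYP-D3(BJ)/def2-SVP this step's barrier is 23.8 kcal/mol, at ωB97M-V/def2-TZVP 29.6 kcal/mol: a move by +5.8 kcal/mol. The 201 steps of its class computed alike show +5.1 kcal/mol in the median for that change, eight of ten between +4.1 kcal/mol and +5.8 kcal/mol: this step lies at the upper edge of that span. Add the class's median to a barrier at B3LYP-D3(BJ)/def2-SVP: in eight of ten or more of these steps the sum lay within 1.0 kcal/mol of the barrier at ωB97M-V/def2-TZVP; on a next step of the class allow for as much. This step itself: 23.8 kcal/mol at B3LYP-D3(BJ)/def2-SVP against 29.6 kcal/mol at ωB97M-V/def2-TZVP, 5.8 kcal/mol apart; with the median added 28.9 kcal/mol, 0.7 kcal/mol apart: within the allowance. The 201 steps counted include this step.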